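The forecaster thought first of the left-hand molecule and of the two unstabilized carbon ends on its charged nitrogen.

The step as drawn is `C[N+:4](=[CH2:5])[CH2-:8].C[C:2](C1CCC1)=[CH2:3]>>C[N:4]1[CH2:5][CH2:3][C@:2](C)(C2CCC2)[CH2:8]1`.

The step drawn here, read from left to right, is a 1,3-dipolar cycloaddition of an azomethine ylide to an alkene.

Partner A is `[CH2:5]=[N+:4]([CH2-:8])C`, which bears N4, C5 and C8, and partner B is `[CH2:3]=[C:2](C)C1CCC1`, which bears C2 and C3. In partner A, N4 bears a methyl group and is bonded to both C5 and C8. In partner B, C3 is a bare methylene end, and C2 bears a methyl group and a cyclobutyl group. C5-C3 and C8-C2 are the two bonds that form. The product is a five-membered ring of N4, C5, C3, C2 and C8, with C2 as a quaternary carbon.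

How high should the climb be? The forecaster reasoned that partner A would be a very reactive dipole and that partner B would be an ordinary olefin bearing only alkyl groups. It reasoned that the electronic part of the barrier should be small. It expected the free-energy cost to come mainly from binding two molecules into one rigid cyclic arrangement.

Where should the new bonds stand at the transition state? The forecaster reasoned that the ylide end reaching for C2 would have the harder approach, because C2 carries two groups and should become quaternary. It thought that C2 would also better carry any partial positive character that developed. The forecaster concluded that C5-C3 should be considerably shorter than C8-C2 at the transition state.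

And where on the path should the transition state lie? The forecaster argued that the step should release much energy, because a pi bond and a charge-separated dipole would give way to two strong sigma bonds and a neutral amine. It concluded that the transition state should come early, with both forming bonds still long compared with their final single-bond lengths.

So much for the structures alone; now the calculation. Unless the sentence names something else, read every energy as free energy (low modes after Grimme, 1 M) at ωB97M-V/def2-TZVP on geometries from B3LYP-D3(BJ)/def2-SVP in the gas phase and every barrier as measured from the separated molecules.

How high is the barrier? Level after level on the same structures (the saddle point and the minima on both sides, from B3LYP-D3(BJ)/def2-SVP), the barrier in free energy (low modes after Grimme, 1 M) above the separated molecules in the gas phase reads 11.6 kcal/mol at B3LYP-D3(BJ)/def2-SVP, 19.9 kcal/mol at B3LYP/6-31G(d), 13.1 kcal/mol at ωB97X-D/def2-SVP, 16.0 kcal/mol at ωB97X-D/def2-TZVP and 15.1 kcal/mol at ωB97M-V/def2-TZVP. The blind forecast of 19.0 kcal/mol for the barrier in free energy (low modes after Grimme, 1 M) above the separated molecules at ωB97M-V/def2-TZVP//B3LYP-D3(BJ)/def2-SVP in the gas phase was 3.9 kcal/mol too high. The step as a whole comes to a reaction energy of -54.0 kcal/mol at ωB97M-V/def2-TZVP//B3LYP-D3(BJ)/def2-SVP in the gas phase, in free energy (low modes after Grimme, 1 M), between the separate, relaxed molecules of the two sides.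

Next, the new bonds at the saddle point. The optimised structure has C5-C3 at 2.47 Å at the transition state. The forecast of 2.22 Å for C5-C3 was 0.25 Å too short. At the other end of the dipole, the calculation has C8-C2 at 2.52 Å. The forecast of 2.60 Å for C8-C2 was 0.08 Å too long, which counts as a hit.

What does it cost the two partners to reach that geometry? The electronic distortion energy of partner A at B3LYP-D3(BJ)/def2-SVP in the gas phase, 5.5 kcal/mol, and that of partner B, 6.3 kcal/mol, are about the same. The contact between them brings an electronic interaction energy of -13.6 kcal/mol between the two distorted partners at the transition state at B3LYP-D3(BJ)/def2-SVP in the gas phase.

Charges are IAO charges and bond orders are Wiberg bond orders in the IAO basis, at B3LYP-D3(BJ)/def2-SVP. Which way does electron density move on the way up? The gap from the HOMO of partner A to the LUMO of partner B at B3LYP-D3(BJ)/def2-SVP, 4.6 eV, is smaller than the gap from the HOMO of partner B to the LUMO of partner A at B3LYP-D3(BJ)/def2-SVP, 6.6 eV. Partner A has given up 0.12 e of charge at the transition state, and partner B has taken up 0.12 e of charge at the transition state.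

One question remains: how far has the bonding come at the transition state? The finished ring has C5-C3 at 1.54 Å at the product end of the path and C8-C2 at 1.58 Å. The saddle point carries a C5-C3 bond order of 0.26 at the transition state and a C8-C2 bond order of 0.23. In the same structure come a C5-N4 bond order of 1.34, a C3-C2 bond order of 1.64 and an N4-C8 bond order of 1.33. The path has a single stage. At the transition state, C5-C3 and C8-C2 are about equally far along. The two forming bonds have made 23% of their change in bond order on average at the transition state. The blind forecast that the transition state would be early holds: the transition state is early.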